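`O=c1o[cH:7][c:2](-c2ccccc2)[cH:9][cH:1]1.Cl[C:4]#[CH:6]`

Question: what does exchanging the chloro group on C4 for a trifluoromethyl group do to the barrier and to the transition state of this cycloaddition?

The chloro member is drawn as `O=c1o[cH:7][c:2](-c2ccccc2)[cH:9][cH:1]1.Cl[C:4]#[CH:6]>>O=C1O[C@H:7]2[C:2](c3ccccc3)=[CH:9][C@@H:1]1[C:4](Cl)=[CH:6]2`. The trifluoromethyl member differs from it in the group on C4 alone. That group sits directly on a reacting atom: C1-C4 forms at this carbon. The other alkyne carbon, C6, carries hydrogen, and C7-C6 forms there. In the pyrone `O=c1[cH:1][cH:9][c:2](-c2ccccc2)[cH:7]o1`, C1 stands next to the lactone carbonyl, C7 stands next to the ring oxygen, and the phenyl group sits on C2, between C7 and C9.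

From the structures the forecaster reasoned that the pyrone would act as the diene and would feed its filled orbital into the empty orbital of the alkyne. It reasoned that the trifluoromethyl group would lower that empty orbital strongly as an inductive acceptor. The chloro group was expected to withdraw inductively but to give some density back through its lone pairs, and this should leave chloroacetylene a poorer acceptor. The forecaster concluded that electronic activation would decide the ordering and that the trifluoromethyl member should have the lower barrier by a definite gap.

Energies are given in electronic energy at ωB97M-V/def2-TZVP//B3LYP-D3(BJ)/def2-SVP in the gas phase, unless something else is named, and a barrier is counted from the separated molecules. On the direction of the effect, the blind forecast that the trifluoromethyl member would have the lower barrier holds: the barrier in electronic energy above the separated molecules at ωB97M-V/def2-TZVP//B3LYP-D3(BJ)/def2-SVP in the gas phase for the chloro member, 22.4 kcal/mol, is higher than that for the trifluoromethyl member, 19.4 kcal/mol. The blind forecast of 2.0 kcal/mol for the gap by which the trifluoromethyl member would lie below the other, both barriers taken in electronic energy above the separated molecules at ωB97M-V/def2-TZVP//B3LYP-D3(BJ)/def2-SVP in the gas phase, came out 1.0 kcal/mol too small, which counts as a hit.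

Stated as a difference, the barrier in electronic energy above the separated molecules at ωB97M-V/def2-TZVP//B3LYP-D3(BJ)/def2-SVP in the gas phase of the chloro member lies 3.0 kcal/mol above that of the trifluoromethyl member. Beside this difference, the barrier in electronic energy above the separated molecules at B3LYP-D3(BJ)/def2-SVP in the gas phase for the chloro member, 18.1 kcal/mol, is higher than that for the trifluoromethyl member, 14.9 kcal/mol.

Now to the two transition states. The varied group stands on C4. The bond to ask about next is C1-C4. C1-C4 at the transition state of the chloro member, 2.38 Å, is longer than that bond at the transition state of the trifluoromethyl member, 2.32 Å. The other new bond is C7-C6. Within each member, C7-C6 at the transition state of the chloro member, 2.16 Å, is shorter than C1-C4, 2.38 Å, and C7-C6 at the transition state of the trifluoromethyl member, 2.19 Å, is shorter than C1-C4, 2.32 Å.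

For how far the bonds have come, bond orders are Wiberg bond orders in the IAO basis, at B3LYP-D3(BJ)/def2-SVP. The two members are about the same in the share of its change in bond order that C1-C4 has made and the share of its change in bond order that C7-C6 has made, all at the transition state, and the transition state is early in both members.

At the end of the step, the reaction energy in electronic energy between the separate, relaxed molecules of the two sides at ωB97M-V/def2-TZVP//B3LYP-D3(BJ)/def2-SVP in the gas phase for the trifluoromethyl member, -47.9 kcal/mol, and that for the chloro member, -47.5 kcal/mol, are about the same.

Does the C1-C4 distance at the transition state go along with the barrier here?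

In this pair the lower barrier in electronic energy above the separated molecules at ωB97M-V/def2-TZVP//B3LYP-D3(BJ)/def2-SVP in the gas phase goes with the shorter C1-C4 distance at the transition state.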